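In the step `[CoH:4]<-1(<-[C-]#[O+])(<-[C-]#[O+])(<-[CH:3](CN([C@@H]2CCCC[C@@H]2NC(c2ccc(c(c2)Cl)Cl)=O)C)=[CH2:1]1)<-[C-:5]#[O+]>>[Co:4](<-[C-]#[O+])(<-[C-]#[O+])([C@H:3]([CH3:1])CN([C@@H]1CCCC[C@@H]1NC(c1ccc(Cl)c(Cl)c1)=O)C)<-[C-:5]#[O+]`, C1-H4 forms while Co4-H4 and Co4-C1 turn into an agostic contact. The step is a hydride shift from cobalt to the end carbon of a bound alkene. Arrows in the drawing mark atoms through which ligands lend electrons to the metal, and neighbouring carbons with arrows are held side-on as one unit. The ligands on Co4 at the start include three carbon monoxide ligands; beside them Co4 holds H4 and the alkene C1-C3 side-on, and C3 carries an aminomethyl arm that ends in a cyclohexane ring with a dichlorobenzamide group. At the start C5 stands opposite H4 on Co4, and at the end it stands beside H4. The alkene starts turned across the bond from Co4 to H4 and must line up on the way. The neural network potential OrbMol v2 gave structures and energies; OrbMol v2 was fitted to ωB97M-V/def2-TZVPD, and a small network taught at this level on similar steps corrected energies and geometries alike. All three points were computed as singlets.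

The forecaster saw the drawing, the kind of step, the method and a note on the starting form, and no number. The forecaster reasoned that this turn would cost much of the metal's back-donation into the alkene, with the strongly accepting carbonyls already competing for that electron density. It judged the turn, rather than the hydrogen shift itself, to account for the bulk of the barrier. It reasoned that hydride migration on this electron-poor, carbonyl-rich metal was intrinsically easy, and it expected the saddle point to come soon after the rotation, near a shallow agostic product. It expected the arm on C3 to crowd the metal against the carbonyls and add a little to the barrier. It judged the amine and amide too remote to have more than minor conformational effects, and it saw no strong electrostatic help in an uncharged molecule. It expected a medium barrier and an early to central saddle point, with the bond from Co4 to H4 only modestly stretched and H4 still distant from C1 but already in bonding contact.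

How much does the hydrogen transfer cost? Barriers are counted from the first minimum, in gas-phase electronic energy. The path crosses an 8.6 kcal/mol barrier. One starting conformer lies behind the barrier. The guess for the barrier, 12.0 kcal/mol, came out 3.4 kcal/mol too high. End minus start comes to 0.2 kcal/mol, and the two count as level. Zero-point energy is not part of the electronic energies, and a hydrogen moves in this step.

How far along is the hydrogen at the top of the climb? At the saddle point C1-H4 is 1.66 Å, in the second minimum 1.17 Å, and the guess of 1.75 Å for C1-H4 at the transition state came out 0.09 Å too long. At the transition state Co4-H4 reads 1.50 Å; it is 1.46 Å in the first minimum and 1.74 Å in the second minimum. For Co4-H4 at the transition state the forecast was 1.54 Å, 0.04 Å too long. At the saddle point Co4-C1 is 2.12 Å; it is 2.08 Å in the first minimum and 2.21 Å in the second minimum. The angle Co4-H4-C1 is 85° in the transition structure. C3-C1 goes from 1.39 Å in the first minimum to 1.40 Å at the saddle and to 1.50 Å in the second minimum. Two further lengths follow the metal's hold on the carbon skeleton and on the carbonyl at C5. Co4-C3 is 2.08 Å at the saddle point and 1.97 Å in the second minimum, and Co4-C5 is 1.84 Å in the first minimum, 1.78 Å in the transition structure and 1.77 Å in the second minimum. At the end H4 and C1 are held by Co4 in an agostic contact, which the drawing does not show. Two limits close the account. Forms with the ligands rearranged were not computed, and no other reactive group of the molecule was tried.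

The drawing fixed which carbon ends on cobalt, and the calculation did not choose it.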